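What sits on the reacting atoms? The drawing has to answer that before anything else: `Fc1ccccc1[C:9]#[N+:7][S-:3].CO[C:4]#[CH:1]>>CO[c:4]1[c:9](-c2ccccc2F)[n:7][s:3][cH:1]1`. On the left, C9 carries an ortho-fluorophenyl ring and is triply bonded to N7, and S3 hangs on N7. C4 carries a methoxy group, C1 carries a hydrogen, and a triple bond joins them. On the right, C9, N7, S3, C1 and C4 make up a five-membered ring. Two bonds form, C9-C4 and S3-C1. As drawn, from left to right, this step is a 1,3-dipolar cycloaddition of a nitrile sulfide to an alkyne.

What would anyone guess from those drawings alone? The forecaster thought this dipole fragile and high in energy, with a weak nitrogen-sulfur bond. It reasoned that such a dipole should add readily to the alkyne. For the whole step the forecaster reasoned that the change from a high-energy dipole and an alkyne to an aromatic heterocycle should be strongly downhill.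

Two numbers have to be known: the height of the climb and the energy of the whole step. Unless something else is named, an energy here is an electronic energy at ωB97M-V/def2-TZVP on geometries from B3LYP-D3(BJ)/def2-SVP in the gas phase, and a barrier is counted from the separated molecules. The calculation finds a barrier in electronic energy above the separated molecules at ωB97M-V/def2-TZVP//B3LYP-D3(BJ)/def2-SVP in the gas phase that comes to 11.6 kcal/mol. On the height of that climb, the blind forecast of 12.0 kcal/mol for the barrier in electronic energy above the separated molecules at ωB97M-V/def2-TZVP//B3LYP-D3(BJ)/def2-SVP in the gas phase came out 0.4 kcal/mol too high, which counts as a hit.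

What happens once the molecules are allowed to vibrate? With zero-point energy included, the saddle point has a barrier in electronic energy with zero-point energy above the separated molecules at ωB97M-V/def2-TZVP//B3LYP-D3(BJ)/def2-SVP in the gas phase that comes to 12.0 kcal/mol. Enthalpy brings a barrier in enthalpy above the separated molecules at ωB97M-V/def2-TZVP//B3LYP-D3(BJ)/def2-SVP in the gas phase that comes to 11.7 kcal/mol. And free energy? The harmonic treatment gives a barrier in free energy (harmonic, 1 atm) above the separated molecules at ωB97M-V/def2-TZVP//B3LYP-D3(BJ)/def2-SVP in the gas phase that comes to 24.1 kcal/mol.

What about the soft vibrations? The treatment of low modes after Grimme places each vibration's entropy between that of a harmonic oscillator and that of a free rotor, the softer vibrations lying closer to the rotor, while zero-point energy and enthalpy stay harmonic. With that treatment the calculation has a barrier in free energy (low modes after Grimme, 1 atm) above the separated molecules at ωB97M-V/def2-TZVP//B3LYP-D3(BJ)/def2-SVP in the gas phase that comes to 24.9 kcal/mol. The standard state is still open. The harmonic treatment at the other standard state shows a barrier in free energy (harmonic, 1 M) above the separated molecules at ωB97M-V/def2-TZVP//B3LYP-D3(BJ)/def2-SVP in the gas phase that comes to 22.2 kcal/mol. The low-mode treatment there shows a barrier in free energy (low modes after Grimme, 1 M) above the separated molecules at ωB97M-V/def2-TZVP//B3LYP-D3(BJ)/def2-SVP in the gas phase that comes to 23.0 kcal/mol.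

Every one of these counts from the separated molecules. Is that the right zero? How far apart do the two zeros lie? Counted from the complex of the two partners the barrier in electronic energy at B3LYP-D3(BJ)/def2-SVP in the gas phase is 7.2 kcal/mol higher than counted from the separated molecules. Keep basis-set superposition in mind: with a double-zeta basis, partners that sit close use each other's basis functions, so the complex and the saddle point both come out a few kcal/mol too low relative to the separated molecules. How high, then, is the saddle point on the second count? The answer here is a barrier in electronic energy above the complex of the two partners at ωB97M-V/def2-TZVP//B3LYP-D3(BJ)/def2-SVP in the gas phase that comes to 17.0 kcal/mol. Free energy brings a barrier in free energy (harmonic, 1 atm) above the complex of the two partners at ωB97M-V/def2-TZVP//B3LYP-D3(BJ)/def2-SVP in the gas phase that comes to 19.4 kcal/mol. The low-mode treatment brings a barrier in free energy (low modes after Grimme, 1 atm) above the complex of the two partners at ωB97M-V/def2-TZVP//B3LYP-D3(BJ)/def2-SVP in the gas phase that comes to 18.1 kcal/mol.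

Where does the step lead? The two sides show a reaction energy in electronic energy between the separate, relaxed molecules of the two sides at ωB97M-V/def2-TZVP//B3LYP-D3(BJ)/def2-SVP in the gas phase that comes to -92.7 kcal/mol. The blind forecast of -68.0 kcal/mol for the reaction energy in electronic energy between the separate, relaxed molecules of the two sides at ωB97M-V/def2-TZVP//B3LYP-D3(BJ)/def2-SVP in the gas phase came out 24.7 kcal/mol too high. The path has a reaction energy in electronic energy between the minima at the two ends of the path at ωB97M-V/def2-TZVP//B3LYP-D3(BJ)/def2-SVP in the gas phase that comes to -87.3 kcal/mol. The path also has a reaction energy in electronic energy between the minima at the two ends of the path at B3LYP-D3(BJ)/def2-SVP in the gas phase that comes to -77.6 kcal/mol.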